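What sits at the reacting atoms? Chloroacetylene, `Cl[C:4]#[CH:2]`, is an alkyne with a chlorine on C4 and a hydrogen on C2. Boron trichloride, `Cl[B:3](Cl)[Cl:9]`, has three chlorines on B3, and one of them is labelled Cl9.

What do these two molecules become? The reaction as drawn is `Cl[C:4]#[CH:2].Cl[B:3](Cl)[Cl:9]>>Cl/[C:4](=[CH:2]/[B:3](Cl)Cl)[Cl:9]`.

As drawn, from left to right, this step is a haloboration of an alkyne, boron and the halogen adding to one side over four centres.

Which bonds change, and between which atoms? C2-B3 forms, at the carbon that bears hydrogen. C4-Cl9 forms, at the carbon that bears chlorine. B3-Cl9 breaks, and Cl9 passes from boron to C4. C2-C4 is a triple bond in the alkyne and a double bond in the product.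

What stands at the two carbons of the product? C4 bears two chlorines, and C2 bears hydrogen and a dichloroboryl group.

One level serves throughout, B3LYP-D3(BJ)/def2-SVP, and the energies are electronic; a barrier is counted from the separated molecules; a solvent model enters by single points alone, on the geometries optimised in the gas phase.

This step has a barrier of 13.0 kcal/mol in the gas phase and one of 7.4 kcal/mol in a conductor-like polarizable continuum model of acetonitrile: a change of -5.6 kcal/mol.

Across the 56 steps counted in this class, the shift of the barrier has -3.3 kcal/mol as its median and -5.6 kcal/mol to -1.0 kcal/mol as the span of eight in ten; this step, itself counted, lies at the lower edge of that span.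

Turning to a further step of this class, the barrier in the gas phase less 3.3 kcal/mol serves as the estimate of the one in the conductor-like model of acetonitrile; that estimate has a margin of 2.3 kcal/mol (so far does the span reach from its median); the margin takes up the spread of the shift: how near a continuum model comes to a real solvent is another matter; more than half of the median shift is margin here (2.3 kcal/mol of 3.3 kcal/mol): the direction carries to a further step, the size much less so.

On the present step 13.0 kcal/mol less 3.3 kcal/mol comes out at 9.7 kcal/mol; the calculation in the conductor-like model of acetonitrile gives 7.4 kcal/mol, and that leaves 2.3 kcal/mol, inside the margin; without the 3.3 kcal/mol of the rule the gap is 5.6 kcal/mol.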